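How high is the barrier for this methyl radical to add to the ring, and how long is the forming bond at the saddle point?

Let us begin with what the forecaster could see: the structures, the bonds that change, the level and the medium. It could see no number from the calculation. Here is the step as drawn: `C1N([C@@H]2CCCN(C(CCC)=O)CC2)CCC(c2nc[cH:9][cH:5][c:7]2OC)C1.[CH3:8]>>C1C(CCN(C1)[C@@H]1CCCN(C(=O)CCC)CC1)C1=[C:7]([C@H:5]([CH3:8])[CH:9]C=N1)OC`. The drawing shows an attack of a small carbon radical on a carbon of a six-membered aromatic ring.

Read the drawing slowly. In the substrate, C5 bears hydrogen and sits in the ring between C7 and C9, and C7 carries the methoxy group. In the product, C5 holds the methyl carbon C8 through the new bond C5-C8, and C9-C5 and C5-C7 are drawn as single bonds.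

Now take the reasoning from the structures alone. The forecaster reasoned that the strong new carbon-carbon bond would offset much of what the ring gives up. It expected the ring nitrogen to make attack slightly easier, since that nitrogen could carry spin in the adduct. The forecaster thought the methyl radical mildly nucleophilic. The methoxy group should work the other way, since it would donate electrons into the ring. Its place beside the attacked carbon should add a small penalty too. The forecaster concluded that these effects would roughly cancel, and it reasoned from that balance to its figure for the barrier. It pictured an early transition state in a moderately exothermic step. The forecaster inferred that the forming bond would stay long there.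

For all that follows, values are gas-phase electronic energy, measured from the separated molecules. OrbMol v2 (a neural network potential) supplied both geometries and energies.

This addition shows a 9.4 kcal/mol barrier; the blind forecast of 8.5 kcal/mol for the barrier came out 0.9 kcal/mol too low. Next comes a reaction energy of -14.1 kcal/mol between the separated, relaxed molecules of both sides. The path was followed from a single initial conformer.

Now look at the two ring bonds at the attacked carbon. The ring of the substrate shows C9-C5 at 1.39 Å at the path's start and C5-C7 at 1.38 Å at the reactant end of the path. Next come C9-C5 at 1.42 Å in the transition state and C5-C7 at 1.41 Å at the transition state. Then come C9-C5 at 1.49 Å at the path's product end and C5-C7 at 1.49 Å at the path's end.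

That leaves the new bond. The calculation returns a C5-C8 length of 1.55 Å at the path's end. Your question points to C5-C8 at 2.17 Å at the transition state, and the forecast of 2.29 Å for C5-C8 proved 0.12 Å too long. The potential was fitted to ωB97M-V with def2-TZVPD. To match DFT on like steps, the energy of the separated reactants was raised by four tenths of a kcal/mol.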